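Two bonds have to be made in `CC(C)[N:3]=[N+:1]=[N-:8].C=CC(=O)[CH:2]=[CH2:9]>>C=CC(=O)[C@@H:2]1[N:8]=[N:1][N:3](C(C)C)[CH2:9]1`: N3-C9 and N8-C2. As drawn, no bond breaks outright; C9-C2 drops to a single bond, and N3-N1 drops to a single bond. The step drawn here, read from left to right, is a 1,3-dipolar cycloaddition of an azide to an alkene.

The azide `CC(C)[N:3]=[N+:1]=[N-:8]` carries an isopropyl group on N3, the formal positive charge on N1 and the formal negative charge on N8. N3 and N8 are the two ends of that chain of three nitrogen atoms, and each takes one new bond. The other partner, `C=CC(=O)[CH:2]=[CH2:9]`, is a ketone with two vinyl groups on its carbonyl carbon. Only one of these reacts: C2 is the vinyl carbon joined to the carbonyl group, and C9 is its methylene end. The other vinyl group and the carbonyl group reappear as drawn in the product `C=CC(=O)[C@H:2]1[CH2:9][N:3](C(C)C)[N:1]=[N:8]1`, which holds a five-membered ring. Going round that ring, one meets C2, N8, N1, N3 and C9. C2 is now bonded to N8 and keeps its bond to the carbonyl carbon, while C9 is a methylene group between N3 and C2.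

What the structures leave open is where the transition state lies on the path and how high it stands. For the discussion of the path, what follows is electronic energy at B3LYP-D3(BJ)/def2-SVP in the gas phase, with each barrier counted from the complex of the two partners, wherever nothing else is named. Throughout, by bond order is meant the Wiberg bond order in the IAO basis, by charge the IAO charge. In the calculation, the path has a single stage.

The atoms to watch are N3 with C9 and N8 with C2: 1% into the stretch of the path in which the bonds change, the electronic energy at B3LYP-D3(BJ)/def2-SVP in the gas phase stands at 4.4 kcal/mol above the complex of the two partners; N3-C9 is 2.47 Å long (bond order 0.09), N8-C2 is 2.77 Å long (0.04).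

Where does the transition state lie? The transition state lies at 43% of the stretch of the path in which the bonds change. Judged by how far the bond changes have come at the transition state, 36% on average (under 40% early, over 60% late), the transition state is early; the per cent of the stretch says where it lies on the way, which is another measure. The reacting atoms form a ring of five atoms at the transition state, and its shape is s-cis: the oxygen of the non-reacting carbonyl group on C2 stands on the same side of its bond to C2 as the double bond C9-C2.

How high is the barrier at that transition state? The calculation finds a 13.2 kcal/mol barrier at B3LYP-D3(BJ)/def2-SVP in the gas phase, in electronic energy, above the complex of the two partners. Beside it stands a 16.6 kcal/mol barrier at ωB97M-V/def2-TZVP//B3LYP-D3(BJ)/def2-SVP in the gas phase, in electronic energy, above the complex of the two partners.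

And how do N3-C9 and N8-C2 stand past the transition state? 74% into the stretch of the path in which the bonds change, the electronic energy at B3LYP-D3(BJ)/def2-SVP in the gas phase stands at 0.4 kcal/mol above the complex of the two partners; N3-C9 is 1.61 Å long (bond order 0.84), N8-C2 is 2.01 Å long (0.62).

The point at 74% of that stretch is not the path's end: its energy stands 20.5 kcal/mol above the minimum at the product end of the path. For the step as drawn, the calculation gives a -20.1 kcal/mol reaction energy at B3LYP-D3(BJ)/def2-SVP in the gas phase, in electronic energy, between the minima at the two ends of the path.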